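`C[C:6]([CH3:2])=[C:3](C)[N-:8][N+:9]#[C:4]c1c(F)c(F)c(F)c(F)c1F`

Which of the two bonds at H2, H2-C2 or H2-C4, has to be made and which has to be broken in `C[C:6]([CH3:2])=[C:3](C)[N-:8][N+:9]#[C:4]c1c(F)c(F)c(F)c(F)c1F>>C[C:6](=[CH2:2])/[C:3](C)=[N:8]\[N:9]=[CH:4]\c1c(F)c(F)c(F)c(F)c1F`?

As drawn, from left to right, this step is a [1,6] shift of hydrogen from a methyl group, cis to the dipole on the far carbon of the vinyl group, to the nitrile carbon of an N-vinyl nitrile imine, giving an azine. This shift is one of two rival steps of this nitrile imine, and this calculation does not show it to beat the other, ring closure to a 4H-pyrazole.

What is the molecule on the left? It has no net charge, yet it carries two formal charges: a positive one on N9 and a negative one on N8. C4 is triply bonded to N9 and bears a pentafluorophenyl ring, a six-membered ring of carbon atoms with a fluorine on each of the five ring carbons that are not joined to C4. N8 is joined to C3, and C3 is doubly bonded to C6. C3 bears one methyl group. C6 bears two methyl groups: one is unlabelled, and the other has C2 as its carbon, with H2 among its three hydrogens.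

Which bonds are new on the right, and which are gone? H2-C4 is the new bond, and H2-C2 is lost, as H2 leaves C2 and ends up on C4.

What becomes of the bonds between the heavy atoms? C2-C6 rises to a double bond, and C2 is now a methylene end. C3-N8 rises to a double bond. C6-C3 drops to a single bond. N9-C4, drawn triple on the left, is drawn double on the right.

What is the molecule on the right? It is drawn with no formal charges. C4 now has three partners: the former H2, the pentafluorophenyl ring and N9.

Each reaction energy is taken between the reactant and the product, each at its lowest located minimum; all energies are electronic energies in the gas phase; the geometries come from B3LYP-D3(BJ)/def2-SVP and stay the same at both levels. This step's reaction energy reads -23.7 kcal/mol at M06-2X/def2-TZVP and -27.2 kcal/mol at ωB97M-V/def2-TZVP, a shift of -3.5 kcal/mol. Among the 99 steps counted for this class, the median shift is -3.7 kcal/mol and eight of ten fall between -5.1 kcal/mol and -2.9 kcal/mol; this step, one of those counted, lies inside that span. For a further step of this class, its reaction energy at M06-2X/def2-TZVP less 3.7 kcal/mol stands for the one at ωB97M-V/def2-TZVP, usually to within 1.4 kcal/mol, that span's farthest reach from its median; such a margin covers the move from one level to the other and says nothing of the error left at the second. This step by the rule: -23.7 kcal/mol less 3.7 kcal/mol comes to -27.4 kcal/mol, where ωB97M-V/def2-TZVP gives -27.2 kcal/mol, 0.2 kcal/mol away, inside the margin; the rule aside, 3.5 kcal/mol separates the value at M06-2X/def2-TZVP from the value at ωB97M-V/def2-TZVP.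

How often such an estimate holds was counted on some computed cases of the class; for further cases it may hold less often.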